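Notes to self on this pair, starting from the drawing. The diene `[CH2:1]=[CH:5]/[CH:4]=[CH:6]/SC` has a methylthio group on C6, one of its two ends, and the other end, C1, is a bare methylene. The two partners are the aldehydes `[O:9]=[CH:8]c1cc(F)cc(F)c1` and `[O:9]=[CH:8]c1ccccc1Cl`, and in each the aryl ring sits directly on the carbonyl carbon C8. The 3,5-difluorophenyl member as drawn is `CS/[CH:6]=[CH:4]/[CH:5]=[CH2:1].Fc1cc(F)cc([CH:8]=[O:9])c1>>CS[C@H:6]1[CH:4]=[CH:5][CH2:1][O:9][C@@H:8]1c1cc(F)cc(F)c1`, and the 2-chlorophenyl member is `CS/[CH:6]=[CH:4]/[CH:5]=[CH2:1].Clc1ccccc1[CH:8]=[O:9]>>CS[C@H:6]1[CH:4]=[CH:5][CH2:1][O:9][C@@H:8]1c1ccccc1Cl`. Both use the same diene. In both, C6-C8 and C1-O9 form, C8-O9, C1-C5 and C4-C6 drop to single bonds, and C4-C5 rises to a double bond. The product, for instance `CS[C@H:6]1[CH:4]=[CH:5][CH2:1][O:9][C@@H:8]1c1cc(F)cc(F)c1`, is a six-membered ring holding O9, with the methylthio group and the aryl ring on the neighbouring atoms C6 and C8.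

The one change is the group on C8, an atom that gains a bond. One ring has two fluorines, both meta to the carbon that carries C8. The other has a single chlorine ortho to that carbon, and the halogen pattern is all that differs.

The forecaster reasoned that the aryl ring would tune the barrier through its pull on the carbonyl. It expected two meta fluorines to make the carbonyl a distinctly better acceptor. It judged the pull of one ortho chlorine to be weaker. The ortho chlorine was thought to disturb the ring's coplanarity with the carbonyl. The forecaster expected the 3,5-difluorophenyl member to have the lower barrier, and it guessed a size for the gap.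

The setting, unless another is named: electronic energy, ωB97M-V/def2-TZVP//B3LYP-D3(BJ)/def2-SVP, the gas phase, with a barrier measured from the separated molecules. On the direction: the blind forecast that the 3,5-difluorophenyl member would have the lower barrier holds: the barrier in electronic energy above the separated molecules at ωB97M-V/def2-TZVP//B3LYP-D3(BJ)/def2-SVP in the gas phase for the 3,5-difluorophenyl member, 25.0 kcal/mol, is lower than that for the 2-chlorophenyl member, 26.6 kcal/mol. The blind forecast of 1.5 kcal/mol for the gap by which the 3,5-difluorophenyl member would lie below the other, both barriers taken in electronic energy above the separated molecules at ωB97M-V/def2-TZVP//B3LYP-D3(BJ)/def2-SVP in the gas phase, came out 0.1 kcal/mol too small, which counts as a hit. Put from one member to the other, the barrier in electronic energy above the separated molecules at ωB97M-V/def2-TZVP//B3LYP-D3(BJ)/def2-SVP in the gas phase of the 3,5-difluorophenyl member lies 1.6 kcal/mol below that of the 2-chlorophenyl member.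

Now the saddle points. Each member's transition state is exo, with the reacting atoms in a ring of six. By bond order is meant the Wiberg bond order in the IAO basis, by charge the IAO charge, at B3LYP-D3(BJ)/def2-SVP. Start with C6-C8, the bond that ends on the changed carbon, and keep C1-O9 beside it. The optimised structures have C6-C8 at 2.24 Å and C1-O9 at 1.83 Å at the transition state of the 3,5-difluorophenyl member, next to C6-C8 at 2.27 Å and C1-O9 at 1.80 Å at the transition state of the 2-chlorophenyl member. Adding the charges on the reacting atoms, the two members are about the same in the C6-C8 distance, the charge on C6, the charge on C1, the charge on C8 and the charge on O9, all at the transition state. On position along the path, the transition state is central in both members.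

Then the end of the step. At the product side, the reaction energy in electronic energy between the separate, relaxed molecules of the two sides at ωB97M-V/def2-TZVP//B3LYP-D3(BJ)/def2-SVP in the gas phase for the 3,5-difluorophenyl member, -23.5 kcal/mol, is higher than that for the 2-chlorophenyl member, -24.8 kcal/mol. Back to the barriers for a second look, the barrier in electronic energy above the separated molecules at B3LYP-D3(BJ)/def2-SVP in the gas phase for the 2-chlorophenyl member, 19.1 kcal/mol, and that for the 3,5-difluorophenyl member, 18.6 kcal/mol, are about the same.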